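`CC(=O)[N:5]=[S@@:2](C1CCC1)[CH2:8][C:9](C)=[CH2:1]`

Look first at what sits on the reacting atoms. Sulfur S2 carries a cyclobutyl ring, the methylene carbon C8 and a double bond to nitrogen N5. N5 carries an acetyl group. C8 leads on to C9, which bears a methyl group and a double bond to the terminal methylene carbon C1. The reaction as drawn is `CC(=O)[N:5]=[S@@:2](C1CCC1)[CH2:8][C:9](C)=[CH2:1]>>CC(=O)[N:5]([CH2:1][C:9](C)=[CH2:8])[S:2]C1CCC1`.

The step drawn here, read from left to right, is a [2,3] rearrangement of an allyl sulfilimine to an N-allyl sulfenamide.

Reading the two sides, C1-N5 forms and C8-S2 breaks. C9-C8 rises to a double bond, and C1-C9 and S2-N5 each drop to a single bond. The acetyl-bearing nitrogen stays on sulfur and picks up C1, and the cyclobutyl ring stays on S2.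

From these structures one would expect a fairly easy shift. The forecaster reasoned that the acetyl group would make N5 a weaker attacker and push the barrier up somewhat. The forecaster thought that the methyl group on C9 would help as C8-S2 stretched. It expected the whole change to run in one continuous stage with no intermediate. The forecaster also expected C8-S2 to stretch substantially before C1-N5 had shortened much. The forecaster reasoned that a strongly energy-releasing step should have an early transition state, one that looks like the reactant.

Energies come next, and unless something else is named, barriers are counted from the minimum at the reactant end of the path and given in electronic energy, in the gas phase, at B3LYP-D3(BJ)/def2-SVP. For the bonds, bond orders are Wiberg bond orders in the IAO basis. The two bonds to watch are C1-N5 and C8-S2. The point at 27% of the stretch of the path in which the bonds change has an electronic energy at B3LYP-D3(BJ)/def2-SVP in the gas phase of 9.6 kcal/mol above the minimum at the reactant end of the path, with 2.64 Å for C1-N5 (bond order 0.09), 2.21 Å for C8-S2 (0.60).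

Where does the transition state lie? The transition state comes at 55% of the stretch of the path in which the bonds change. The blind forecast that the transition state would be early does not hold: at the transition state the two forming and breaking bonds stand, on average, at 48% of their change in bond order; under 40% counts as early and over 60% as late, so it is central; the per cent of the stretch measures something else, the place on the way.

Do C8-S2 and C1-N5 change together or one after the other? The blind forecast that C8-S2 would change before C1-N5 along the path holds: along the path C8-S2 changes before C1-N5. In numbers, C8-S2 has made half of its change by 42% of the stretch of the path in which the bonds change, and C1-N5 has made half of its change by 69% of that stretch.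

How high is the climb? The calculation gives a barrier that comes to 25.3 kcal/mol in electronic energy above the minimum at the reactant end of the path at ωB97M-V/def2-TZVP//B3LYP-D3(BJ)/def2-SVP in the gas phase. Along the path itself there is a barrier that comes to 13.9 kcal/mol in electronic energy above the minimum at the reactant end of the path at B3LYP-D3(BJ)/def2-SVP in the gas phase. The blind forecast of 22.0 kcal/mol for the barrier in electronic energy above the minimum at the reactant end of the path at B3LYP-D3(BJ)/def2-SVP in the gas phase lies 8.1 kcal/mol over the calculated value.

As for the shape of the whole path, the blind forecast that the path would run in one stage holds: the path has a single stage.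

Back to C1-N5 and C8-S2. The point at 98% of the stretch of the path in which the bonds change has an electronic energy at B3LYP-D3(BJ)/def2-SVP in the gas phase of 2.7 kcal/mol below the minimum at the reactant end of the path, with 1.55 Å for C1-N5 (bond order 0.90), 2.86 Å for C8-S2 (0.04). From the point at 98% of that stretch the energy has 21.0 kcal/mol yet to fall to the minimum at the product end of the path. The step as a whole carries a -23.7 kcal/mol reaction energy in electronic energy between the minima at the two ends of the path at B3LYP-D3(BJ)/def2-SVP in the gas phase. The def2-SVP basis is too small for the bonds of oxidised sulfur. This step's reaction energy is better taken from ωB97M-V/def2-TZVP, which on the same geometries gives -16.6 kcal/mol.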